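`CC[C@H:6](C)/[CH:4]=[CH:8]\[CH:2]=[CH2:9]`

I start at C6. It carries a methyl group, an ethyl group and the hydrogen H6. Its fourth bond goes to C4. From C4 the chain runs on through C8 and C2 to the methylene end C9. C4-C8 is drawn as a double bond, and C2-C9 is drawn as a double bond. C8-C2 is the single bond between them. C6 is a stereocentre as drawn, and C2 and C6 sit cis across C4-C8. The whole reactant is `CC[C@H:6](C)/[CH:4]=[CH:8]\[CH:2]=[CH2:9]`.

Now the change. The full step on the EZ-alkenes path is `CC[C@H:6](C)/[CH:4]=[CH:8]\[CH:2]=[CH2:9]>>CC/[C:6](C)=[CH:4]/[CH:8]=[CH:2]\[CH3:9]`. H6 has to leave C6 and land on C9. So H6-C6 breaks and H6-C9 forms. C6-C4 rises to a double bond. C8-C2 rises to a double bond. C4-C8 drops to a single bond. C2-C9 drops to a single bond. One bond breaks, one forms, and four change order.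

Where is the fork? The same bonds change on both paths. I name the paths by their products. The EZ-alkenes path ends at `[CH3:9]/[CH:2]=[CH:8]\[CH:4]=[C:6](/C)CC`, and the ZZ-alkenes path ends at `[CH3:9]/[CH:2]=[CH:8]\[CH:4]=[C:6](\C)CC`. I compare the two. C8-C2 has the same geometry in both. The methyl group and the ethyl group on C6 trade places across C6-C4. That swap is the fork.

What should the swap do to the barrier? The forecaster pictured C6 flattening on the way to the transition state. It reasoned that one group on C6 would have to sit inside the forming ring, but mistakenly placed that group near the hydrogen on C8, which points outward, away from the ring. The other group should lie outside. The forecaster assumed that the ethyl group would take the inside place on the ZZ-alkenes path. The methyl group would take it on the EZ-alkenes path. The forecaster reasoned that the penalty would grow with the size of the inside group. The forecaster expected that the EZ-alkenes path would have the lower barrier.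

Unless something else is named, an energy here is an electronic energy at ωB97M-V/def2-TZVP on geometries from B3LYP-D3(BJ)/def2-SVP in the gas phase, and a barrier is counted from the reactant at its lowest located minimum. The blind forecast that the EZ-alkenes path would have the lower barrier does not hold: the barrier in electronic energy above the reactant at its lowest located minimum at ωB97M-V/def2-TZVP//B3LYP-D3(BJ)/def2-SVP in the gas phase on the EZ-alkenes path, 40.3 kcal/mol, and that on the ZZ-alkenes path, 40.7 kcal/mol, are about the same.

I go to the saddle points next, one path at a time. By bond order is meant the Wiberg bond order in the IAO basis, by charge the IAO charge, at B3LYP-D3(BJ)/def2-SVP. Both saddle points do the same job: they carry H6 from C6 to C9. The transition state is central in both paths. I watch H6 between its two carbons. At the EZ-alkenes transition state, H6-C6 and H6-C9 are about equally far along. Then I turn to the other path, with the same two bonds in view. H6-C6 and H6-C9 are about equally far along at the ZZ-alkenes transition state.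

I set the two barriers against each other now. The barrier in electronic energy above the reactant at its lowest located minimum at ωB97M-V/def2-TZVP//B3LYP-D3(BJ)/def2-SVP in the gas phase of the ZZ-alkenes path and that of the EZ-alkenes path lie 0.4 kcal/mol apart, which counts as about the same. My verdict on the fork: the EZ-alkenes path and the ZZ-alkenes path lie too close to name a winner.

What sets the saddle points apart? I check H6 and its two carbons side by side. The two paths are about the same in the share of its change in bond order that H6-C9 has made, the share of its change in bond order that H6-C6 has made, the charge on H6, the charge on C6 and the charge on C9, all at the transition state.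

Then the products. Each has C6-C4 and C8-C2 as its double bonds. The first path has a reaction energy of -2.9 kcal/mol in electronic energy between the separate, relaxed molecules of the two sides at ωB97M-V/def2-TZVP//B3LYP-D3(BJ)/def2-SVP in the gas phase on the EZ-alkenes path. The second path has a reaction energy of -2.9 kcal/mol in electronic energy between the separate, relaxed molecules of the two sides at ωB97M-V/def2-TZVP//B3LYP-D3(BJ)/def2-SVP in the gas phase on the ZZ-alkenes path. Side by side, the reaction energy in electronic energy between the separate, relaxed molecules of the two sides at ωB97M-V/def2-TZVP//B3LYP-D3(BJ)/def2-SVP in the gas phase on the EZ-alkenes path, -2.9 kcal/mol, and that on the ZZ-alkenes path, -2.9 kcal/mol, are about the same.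

One check remains, on the method behind the geometries. The first path has a 36.6 kcal/mol barrier in electronic energy above the reactant at its lowest located minimum at B3LYP-D3(BJ)/def2-SVP in the gas phase on the EZ-alkenes path. The second path shows a 37.0 kcal/mol barrier in electronic energy above the reactant at its lowest located minimum at B3LYP-D3(BJ)/def2-SVP in the gas phase on the ZZ-alkenes path. Side by side, the barrier in electronic energy above the reactant at its lowest located minimum at B3LYP-D3(BJ)/def2-SVP in the gas phase on the EZ-alkenes path, 36.6 kcal/mol, and that on the ZZ-alkenes path, 37.0 kcal/mol, are about the same.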